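How high is the barrier for this ring to move? Here is the molecule, an amide of a substituted piperidine: `c1cc([C@H](C[C:9]([N:1]2[CH2:4][CH2:2][CH:5]([CH2:6]n3c(nc4cnccc34)C)[CH2:8][CH2:3]2)=[O:7])C)ccc1`. Walk the labels and the moving part appears: C2-C4-N1-C3-C8-C5, closing back on C2. N1 carries the carbonyl carbon C9, with its oxygen O7 and a chain ending in a phenyl ring. C5 sits across the ring from N1 and holds the methylene C6, which leads to a fused imidazole and pyridine pair bearing a methyl group. The step is a piperidine ring leaving its chair. C6 on C5 is axial in the starting chair. The path starts from this chair, which need not be the lower one. OrbMol v2 (a neural network potential) yielded the structures and energies.

The forecaster reasoned from the drawing alone. It noted that N1, carrying an acyl group, was nearly planar and conjugated with the carbonyl, which flattened that end of the ring and trimmed the torsional cost there, putting the barrier a little below the usual figure for a saturated ring. It took the start to be the less favourable chair, with the group on C5 suffering gauche contacts that would ease as the ring distorted, releasing strain on the way up. It judged that this group stood too far away to meet the amide, and that the amide's strain against C3 and C4 would hardly change. For the end, it took the ordinary gap between an unsubstituted twist-boat and a chair and removed the axial penalty, assuming the twist form gave C6 a roomy site. It allowed that contact between the fused rings and the acyl chain might favour the axial start in the gas phase, yet it held its figure. The top of the climb, it decided, would be set by half-chair-like eclipsing on the carbon side of the ring.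

A chair stands at the start and a twist-boat at the end. Barriers start from the first minimum, in gas-phase electronic energy. The ring crosses a 6.8 kcal/mol barrier. The path was traced from one starting conformer. On the barrier the forecaster named 9.5 kcal/mol, which is 2.7 kcal/mol too high. The end lies 3.3 kcal/mol above the start. On end minus start the forecaster gave 4.0 kcal/mol, which is 0.7 kcal/mol too high. The ring's puckering amplitude goes from 0.55 Å in the chair to 0.57 Å at the top of the barrier and to 0.75 Å in the twist-boat. The potential was built to copy ωB97M-V in def2-TZVPD. The twist about N1-C9 (zero when flat) measures about 0° at the top of the barrier. The twist-boat faces a barrier of 3.5 kcal/mol for the way back. This is the first leg of a ring inversion; the way on to the other chair was not computed.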